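`[BH3-:4][NH3+:3].Fc1cccc(C[CH:6]=[O:9])c1`

The carbonyl carbon C6 of the aldehyde `Fc1cccc(C[CH:6]=[O:9])c1` carries one hydrogen and a methylene group, and it is doubly bonded to O9. That methylene carbon separates C6 from a six-membered benzene ring, and the ring bears one fluorine atom in the meta position relative to the side chain. O9 is bonded to C6 alone. The partner is ammonia borane, `[BH3-:4][NH3+:3]`, in which N3 and B4 are joined to each other and each holds three hydrogens. N3 has a formal positive charge and B4 a formal negative one. H3 is one of the hydrogens on N3, and H4 is one of those on B4. Neither N3 nor B4 carries a carbon group.

The reaction moves one hydrogen from each atom of the partner onto the carbonyl group. H3 goes from nitrogen to oxygen: H3-N3 breaks and H3-O9 forms. In the same step H4 goes from boron to carbon: B4-H4 breaks and H4-C6 forms. C6-O9 drops to a single bond. The organic product is the primary alcohol `[OH:9][CH2:6]Cc1cccc(F)c1`. In it, C6 has become a second methylene carbon, with the former H4 as one of its two hydrogens, and O9 is a hydroxyl oxygen holding the former H3. The methylene group from the aldehyde now stands between C6 and the ring, and the fluorine atom keeps its meta position on the ring. The other product is `[BH2:4][NH2:3]`, in which B4 and N3 remain joined, each with two hydrogens, and neither has a formal charge.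

43 reactions that we have computed ourselves make up a card of this reaction's class: each, as drawn, a transfer of two hydrogens from an amine borane to a carbonyl group, each with a path that joins its two ends; all of them pair ammonia borane or an amine borane with an aliphatic aldehyde. The level is ωB97M-V/def2-TZVP//B3LYP-D3(BJ)/def2-SVP in the gas phase, the energies are electronic, and a barrier counts from the separated molecules. Eight of ten barriers of the card lie between 0.8 kcal/mol and 5.4 kcal/mol; the median is 2.9 kcal/mol. How far such an estimate carries, the members show: left out in turn and given the median of the others, they are missed by 1.8 kcal/mol on the mean; for 65% of them the estimate lies within two kcal/mol. Left out in its turn, this reaction is given 3.2 kcal/mol. Calculated, the barrier is 1.5 kcal/mol. That lies inside the span of the card's middle eight tenths. The estimate came out 1.7 kcal/mol too high, a miss about as large as the card's mean error of 1.8 kcal/mol. At the saddle point, H3-O9: between 1.33 Å and 1.41 Å in eight of ten of the card's reactions, 1.38 Å by the card's estimate, 1.37 Å in the calculation; H4-C6: between 1.36 Å and 1.42 Å in eight of ten of the card's reactions, 1.40 Å by the card's estimate, 1.38 Å in the calculation; H3-N3: between 1.13 Å and 1.16 Å in eight of ten of the card's reactions, 1.14 Å by the card's estimate, 1.15 Å in the calculation; B4-H4: between 1.35 Å and 1.38 Å in eight of ten of the card's reactions, 1.37 Å by the card's estimate, 1.38 Å in the calculation. By how far its bonds have changed, this is an early transition state.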